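`CCC[C:4]#[N+:5][CH-:1][C:9](OC)=[O:8]`

A: Start with what sits on the reacting atoms. C4 carries a propyl group and is triply bonded to N5, which bears the formal positive charge. C1, next to N5, bears one hydrogen and the formal negative charge. C9, next to C1, carries a methoxy group and the double bond to O8.

B: Write the step out, then.

A: As drawn, it is `CCC[C:4]#[N+:5][CH-:1][C:9](OC)=[O:8]>>CCC[c:4]1[n:5][cH:1][c:9](OC)[o:8]1`.

B: Which bond is new?

A: C4-O8 forms, and it closes a ring through C4, N5, C1, C9 and O8. The drawn product has a five-membered ring with one nitrogen and one oxygen in it.

B: What else changes in the drawing?

A: C4-N5 drops from a triple to a double bond, C9-O8 drops to a single bond, and C1-C9 gains double-bond character.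

B: And what is the class of this step?

A: The step drawn here, read from left to right, is a ring closure of a C-acyl nitrile ylide to an oxazole.

B: People quote "the barrier" of a step as one number. How high is it here, where does the count begin, and does the number move when the method changes?

A: Take the convention for the count: here the level is ωB97M-V/def2-TZVP//B3LYP-D3(BJ)/def2-SVP in the gas phase, energies are told in electronic energy and a barrier is measured from the reactant at its lowest located minimum, save where something else is named. The ring closure then has a 6.3 kcal/mol barrier in electronic energy above the reactant at its lowest located minimum at ωB97M-V/def2-TZVP//B3LYP-D3(BJ)/def2-SVP in the gas phase.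

B: The path also has a minimum at its reactant end. What does a count from that point give?

A: The calculation has a 6.3 kcal/mol barrier in electronic energy above the minimum at the reactant end of the path at ωB97M-V/def2-TZVP//B3LYP-D3(BJ)/def2-SVP in the gas phase.

B: Now keep the geometries and change the method. What does each one give?

A: On the geometries optimised at B3LYP-D3(BJ)/def2-SVP, the saddle point's and those of the minima on both sides, the barrier in electronic energy above the reactant at its lowest located minimum in the gas phase comes to 8.9 kcal/mol at B3LYP-D3(BJ)/def2-SVP, 7.8 kcal/mol at B3LYP-D3(BJ)/6-31G(d), 9.0 kcal/mol at M06-2X/6-311+G(d,p), 8.0 kcal/mol at ωB97X-D/6-311+G(d,p) and 6.3 kcal/mol at ωB97M-V/def2-TZVP.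

B: Take them one at a time against the method of the geometry itself. What about B3LYP-D3(BJ)/6-31G(d)?

A: With B3LYP-D3(BJ)/def2-SVP as the reference, B3LYP-D3(BJ)/6-31G(d)//B3LYP-D3(BJ)/def2-SVP gives a barrier, counted from the reactant at its lowest located minimum, that is 1.1 kcal/mol lower, in electronic energy in the gas phase.

B: And M06-2X/6-311+G(d,p)?

A: With B3LYP-D3(BJ)/def2-SVP as the reference, M06-2X/6-311+G(d,p)//B3LYP-D3(BJ)/def2-SVP moves the barrier, counted from the reactant at its lowest located minimum, by no more than 0.1 kcal/mol, in electronic energy in the gas phase: the two values count as about the same.

B: And ωB97X-D/6-311+G(d,p)?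

A: With B3LYP-D3(BJ)/def2-SVP as the reference, ωB97X-D/6-311+G(d,p)//B3LYP-D3(BJ)/def2-SVP moves the barrier, counted from the reactant at its lowest located minimum, by no more than 0.9 kcal/mol, in electronic energy in the gas phase: the two values count as about the same.

B: Where does the step lead? The drawn ring holds the propyl group on C4, the hydrogen on C1 and the methoxy group on C9.

A: The step has a reaction energy that comes to -18.8 kcal/mol in electronic energy between the minima at the two ends of the path at B3LYP-D3(BJ)/def2-SVP in the gas phase.

B: The step has a reaction energy that comes to -26.7 kcal/mol in electronic energy between the minima at the two ends of the path at ωB97M-V/def2-TZVP//B3LYP-D3(BJ)/def2-SVP in the gas phase.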